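One bond has to be made and one has to be broken in `c1ccc(C/[CH:1]=[CH:2]/[CH2:6][O:7][CH:8]=[CH2:3])cc1>>c1ccc(C[C@H:1]([CH2:3][CH:8]=[O:7])[CH:2]=[CH2:6])cc1`: C3-C1 forms and O7-C6 breaks. Reading along the chain of the reactant, `[CH2:3]=[CH:8][O:7][CH2:6]/[CH:2]=[CH:1]/Cc1ccccc1`, one meets C3, C8, O7, C6, C2 and C1 in that order. C3 is the methylene end of the vinyl group on the ether oxygen O7, and C1 is the far carbon of the allyl unit on the other side of that oxygen. C6 is the methylene carbon that ties the allyl unit to O7. The benzyl group on C1 keeps its bonds as drawn, and the reactant is drawn with that group and C6 trans across C2-C1. This is the skeleton of a Claisen rearrangement, and the product is an isomer of the reactant: every hydrogen stays on its carbon.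

O7 loses C6 and keeps C8. C8-O7 rises to a double bond, and C3-C8 drops to a single bond, which leaves an aldehyde at that end of the chain. At the other end, C6-C2 rises to a double bond and C2-C1 drops to a single bond, which leaves C2 and C6 as a vinyl group on C1. The product, `[CH2:6]=[CH:2][C@@H:1]([CH2:3][CH:8]=[O:7])Cc1ccccc1`, carries four different groups on C1: a hydrogen, the benzyl group, that vinyl group, and the methylene C3 with the aldehyde carbon C8 on it. The calculation follows these changes through one saddle point, where the reacting atoms form a ring of six atoms in a chair. That ring runs C3, C8, O7, C6, C2, C1 and back to C3, and the contact between C1 and C3 closes it.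

No structure was relaxed in a solvent: each number there rests on single points at the gas-phase geometries and is set against the gas phase; energies are electronic, at B3LYP-D3(BJ)/def2-SVP, the barrier counted from the minimum at the reactant end of the path; 0.5 kcal/mol or less counts as about the same. For this rearrangement the calculation finds a barrier of 27.0 kcal/mol in the gas phase. In acetonitrile the conductor-like model lowers the barrier by 1.2 kcal/mol and SMD lowers it by 0.7 kcal/mol. In toluene the conductor-like model lowers the barrier by 0.6 kcal/mol and SMD lowers it by 0.3 kcal/mol: the second counts as about the same as in the gas phase. Of the two solvents in the conductor-like model, acetonitrile gives the lower barrier, by 0.6 kcal/mol. The charges are IAO charges. The labelled atoms are, as drawn, the carbons C1, C2, C3, C6 and C8 and the oxygen O7; at them C3-C1 forms, O7-C6 breaks, C8-O7 and C6-C2 rise to double bonds, and C3-C8 and C2-C1 drop to single bonds. At the transition state the labelled atoms bear 0.17 e more charge, signs aside, than at the reactant end of the path. Take 100 steps computed alike whose labelled atoms bear over 0.10 e more charge, signs aside, at the transition state: acetonitrile in the conductor-like model lowers the barrier in 64 of them, leaves it about the same in 20 and raises it in 16; this step is among the 64 with the lower barrier; in SMD acetonitrile lowers this step's barrier.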